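`C/[N:5]=[C:3](C(F)(F)F)/[CH:8]=[CH:9]\[O:2][SiH:6](C)C>>C[N:5](/[C:3](C(F)(F)F)=[CH:8]\[CH:9]=[O:2])[SiH:6](C)C`

`C/[N:5]=[C:3](CC#N)/[CH:8]=[CH:9]\[O:2][SiH:6](C)C>>C[N:5](/[C:3](CC#N)=[CH:8]\[CH:9]=[O:2])[SiH:6](C)C`

The pair shown is made of two reactions of a single class: from left to right as drawn, a 1,5-shift of a silyl group from oxygen to nitrogen each time.

One swap separates the two: the group on C3. The trifluoromethyl member has a carbon with three fluorines bound straight to C3; the cyanomethyl member has a methylene carbon bound to C3, with the cyano group on that methylene. The rest of these notes goes for both members. Left-hand side: an open chain, with a methyl group on N5, N5 double-bonded to C3, C3 joined to C8, C8 double-bonded to C9, C9 joined to O2, and the silyl group, Si6, on O2. Right-hand side: Si6 on N5 and an aldehyde end at C9. New on the right: the N5-Si6 bond forms. Gone: the O2-Si6 bond breaks. C3-C8 rises to a double bond, and so does C9-O2. N5-C3 drops to a single bond, and so does C8-C9. The changed group sits on C3 on both sides, and C3 is itself an atom whose bonds change, through N5-C3 and C3-C8. Counted along the chain, C3 stands three bonds from O2 on the left-hand side and two bonds from Si6 on the right-hand side.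

In the solvent model no structure is relaxed again: reactants and products stand as optimised in the gas phase; the reaction energies compared are electronic ones, from the single level B3LYP-D3(BJ)/def2-SVP; lower means more negative or less positive, and a lower member is named only where the two differ by more than 1.0 kcal/mol; either member's reaction energy is a difference between the reactant and the product, each at its lowest located minimum: right-hand side less left-hand side.

The reaction energies in the gas phase are 0.3 kcal/mol (the trifluoromethyl member) and 2.0 kcal/mol (the cyanomethyl member), so that the trifluoromethyl member lies 1.7 kcal/mol lower.

In a conductor-like polarizable continuum model of toluene, -0.2 kcal/mol is computed as the reaction energy of the trifluoromethyl member, 1.5 kcal/mol as that of the cyanomethyl member: the trifluoromethyl member is lower in reaction energy by 1.7 kcal/mol.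

The difference, the cyanomethyl member's reaction energy less the trifluoromethyl member's, is itself a reaction energy: that of a formal exchange, the cyanomethyl member's reaction run forwards and the trifluoromethyl member's run backwards.

The shifts from the gas phase to the conductor-like model of toluene are -0.5 kcal/mol (the trifluoromethyl member) and -0.5 kcal/mol (the cyanomethyl member); the difference is +1.7 kcal/mol both times: unchanged to the tenth.

From 35 reactions of this class 32 pairs were formed and counted: 0.3 kcal/mol is the median size of a difference's change, 0.6 kcal/mol that of a reaction energy's shift; in eight pairs out of ten the change is 0.6 kcal/mol or less; for the 20 pairs that can be ranked in the gas phase, the ranking in the conductor-like model of toluene is the same in 19, reversed in none and too close to call in 1; that count includes this pair.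

On a further pair from this class, estimate the difference in the conductor-like model of toluene by the one in the gas phase; eight times out of ten the two lie within 0.6 kcal/mol; the ranking is kept in 19 of 20 ranked pairs; one reaction energy alone shifts by 0.6 kcal/mol in the median, at least double the 0.3 kcal/mol of a difference; the counts compare one setting with the other and give no verdict on the continuum model.

The rule holds exactly here: the difference is the same to the tenth at both settings; in the gas phase as in the conductor-like model of toluene, the lower reaction energy belongs to the trifluoromethyl member.

How often such an estimate holds was counted on some computed cases of the class; for further cases it may hold less often.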